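Question: what does the barrier of the rearrangement `FC(F)[C@@H:4]([CH2:1][CH:6]=[CH2:9])[CH:8]=[CH2:7]>>FC(F)/[CH:4]=[CH:8]/[CH2:7][CH2:9][CH:6]=[CH2:1]` amount to, and how does the answer depend on the way it is quoted?

Read the structures as drawn. C4 is a saturated carbon that carries three groups: the difluoromethyl group, the vinyl group made of C8 and C7, and the allyl chain that begins at C1. The two terminal methylene ends are C9 and C7. In the step, C9-C7 forms and C1-C4 breaks. C6-C1 rises to a double bond and so does C4-C8, while C9-C6 drops to a single bond and C8-C7 drops to a single bond as well. The reacting atoms form a ring of six atoms at the transition state, in a chair shape. In the product the difluoromethyl group stands on an internal trans double bond, and the other alkene is still terminal.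

The forecaster reasoned that the difluoromethyl group on C4 would act as an ordinary alkyl-type substituent that does not conjugate with the reacting carbons. It expected the group to weaken the breaking bond slightly, so the barrier should lie somewhat below that of the unsubstituted parent diene. For the reaction energy, the forecaster argued that trading a terminal alkene for an internal trans alkene should stabilise the product, and it thought the fluorinated group would temper that gain.

Now the convention: energies are given in electronic energy at ωB97M-V/def2-TZVP//B3LYP-D3(BJ)/def2-SVP in the gas phase, unless something else is named, and a barrier is counted from the reactant at its lowest located minimum. For the climb to the saddle point the calculation gives a 37.8 kcal/mol barrier in electronic energy above the reactant at its lowest located minimum at ωB97M-V/def2-TZVP//B3LYP-D3(BJ)/def2-SVP in the gas phase. The blind forecast of 32.0 kcal/mol for the barrier in electronic energy above the reactant at its lowest located minimum at ωB97M-V/def2-TZVP//B3LYP-D3(BJ)/def2-SVP in the gas phase came out 5.8 kcal/mol too low. Across the two sides of the equation one finds a reaction energy in electronic energy between the separate, relaxed molecules of the two sides at ωB97M-V/def2-TZVP//B3LYP-D3(BJ)/def2-SVP in the gas phase that comes to 0.1 kcal/mol. On this balance, the blind forecast of -4.0 kcal/mol for the reaction energy in electronic energy between the separate, relaxed molecules of the two sides at ωB97M-V/def2-TZVP//B3LYP-D3(BJ)/def2-SVP in the gas phase came out 4.1 kcal/mol too low.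

Next, the starting point of the count. Taken along the path itself, the saddle point has a 37.8 kcal/mol barrier in electronic energy above the minimum at the reactant end of the path at ωB97M-V/def2-TZVP//B3LYP-D3(BJ)/def2-SVP in the gas phase.

Finally, the level of theory: on the geometries optimised at B3LYP-D3(BJ)/def2-SVP, the saddle point's and those of the minima on both sides, the barrier in electronic energy above the reactant at its lowest located minimum in the gas phase comes to 31.4 kcal/mol at B3LYP-D3(BJ)/def2-SVP, 30.5 kcal/mol at B3LYP-D3(BJ)/6-31G(d), 32.5 kcal/mol at PBE0-D3(BJ)/def2-TZVP, 37.7 kcal/mol at ωB97X-D/6-311+G(d,p) and 37.8 kcal/mol at ωB97M-V/def2-TZVP. Against the level of the geometry, in electronic energy in the gas phase, the change from B3LYP-D3(BJ)/def2-SVP to B3LYP-D3(BJ)/6-31G(d)//B3LYP-D3(BJ)/def2-SVP moves the barrier, counted from the reactant at its lowest located minimum, by 0.9 kcal/mol, which counts as about the same. With the second functional, in electronic energy in the gas phase, the change from B3LYP-D3(BJ)/def2-SVP to PBE0-D3(BJ)/def2-TZVP//B3LYP-D3(BJ)/def2-SVP raises the barrier, counted from the reactant at its lowest located minimum, by 1.1 kcal/mol. For the remaining comparison, in electronic energy in the gas phase, the change from B3LYP-D3(BJ)/def2-SVP to ωB97X-D/6-311+G(d,p)//B3LYP-D3(BJ)/def2-SVP raises the barrier, counted from the reactant at its lowest located minimum, by 6.3 kcal/mol.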